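The reaction as drawn is `CO[C:7]1([C:3]#N)[NH:9][CH:1]1N>>[H]/[N:9]=[C:7](/OC)[CH:1](N)[C:3]#N`, and the groups on its reacting atoms can be read off directly: C7 carries a methoxy group and the cyano group, attached through C3; C1 carries an amino group and one hydrogen; and N9 carries one hydrogen. What changes in this step is this: a carbon-carbon bond forms, a carbon-carbon bond breaks, a carbon-nitrogen bond breaks and a carbon-nitrogen single bond becomes a double bond; the class of this step holds steps that start from one molecule, taken from two public data sets and computed anew, that share one pattern of such changes with it. The sorting looks at the changing bonds and at which of them share an atom, at nothing beyond in the molecule; the members hold up to 10 non-hydrogen atoms. The reactant is a saturated three-membered ring of two carbons, C1 and C7, and one nitrogen, N9. C7 is bonded to two heteroatoms, the methoxy oxygen and N9, and C1 is bonded to two nitrogens, N9 and that of the amino group. Between reactant and product the cyano group changes carbon: C7-C3 breaks and C1-C3 forms. C1-N9 breaks, which opens the ring, and C7-N9 rises to a double bond. At the saddle point the reacting atoms form a ring of four atoms. The product is an open chain: N9 is now an imine-type nitrogen on C7, whose other partners are the methoxy oxygen and C1, and C1 now bears the cyano group alongside its amino group and hydrogen. Both barriers are electronic energies in the gas phase, counted from the minimum at the reactant end of the path, on geometries from B3LYP-D3(BJ)/def2-SVP. This step's barrier is 45.0 kcal/mol at B3LYP-D3(BJ)/def2-SVP and 47.7 kcal/mol at ωB97M-V/def2-TZVP: it moves by +2.7 kcal/mol. Of its class 162 steps are computed alike: for them that move has a median of +2.0 kcal/mol, and eight of ten lie between -2.4 kcal/mol and +4.5 kcal/mol: this step lies inside that span. The class moves by +2.0 kcal/mol in the median, by less than its allowance; on a single step the median may help or not; what carries over to a next step computed alike is the barrier at B3LYP-D3(BJ)/def2-SVP plus the class's median, with an allowance of 4.4 kcal/mol, as an estimate of the barrier at ωB97M-V/def2-TZVP: in the class itself that held for eight of ten or more of the steps. Left as it stands, this step's 45.0 kcal/mol at B3LYP-D3(BJ)/def2-SVP lies 2.7 kcal/mol from its barrier at ωB97M-V/def2-TZVP; the class's median added gives a sum of 47.0 kcal/mol, 0.7 kcal/mol away: within the allowance. This step belongs to the 162 steps counted.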